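`C[C:5](C)=[S+:3][O-:7].CC/[CH:1]=[CH:8]/C=O>>CC[C@H:1]1[C:5](C)(C)[S:3][O:7][C@@H:8]1C=O`

`C[C:5](C)=[S+:3][O-:7].O=C/[CH:8]=[CH:1]/c1ccco1>>C[C:5]1(C)[S:3][O:7][C@H:8](C=O)[C@H:1]1c1ccco1`

Read from left to right, both reactions drawn here are of one class: each is a 1,3-dipolar cycloaddition of a sulfine (a thiocarbonyl oxide) to an alkene.

The single change between the two drawings is the group on C1: the ethyl member has an ethyl group there, and the 2-furyl member has a furan ring, attached through the carbon next to the ring oxygen. C1 is itself a reacting atom, one that gains a bond, so the changed group sits directly on the reaction centre. The sulfine is the same molecule in both reactions. Its central sulfur, S3, carries the formal positive charge and is bonded to O7, which carries the negative one, and S3 is doubly bonded to C5, which bears two methyl groups. The partner in each case is an unsaturated aldehyde, with C1 and C8 joined by a double bond and the formyl group on C8. Two bonds form, C5-C1 and O7-C8. No bond breaks outright, but C1-C8 drops to a single bond, and so does C5-S3. Each product is a saturated ring of five atoms, running C1, C5, S3, O7, C8, with sulfur and oxygen bonded to each other and both formal charges gone. C5 keeps its two methyl groups, C8 its formyl group, and C1 its ethyl or 2-furyl group.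

The barriers are given in electronic energy, in the gas phase; the two barriers have the same kind of zero: the separated molecules; two barriers that lie 1.0 kcal/mol or less apart count as too close to call; each structure is the one optimised at B3LYP-D3(BJ)/def2-SVP, whatever the level of its energy.

The ethyl member's barrier stands at 24.5 kcal/mol and the 2-furyl member's at 23.4 kcal/mol at M06-2X/def2-TZVP; the gap is 1.1 kcal/mol, and the lower barrier is the 2-furyl member's.

At ωB97M-V/def2-TZVP the calculation gives 24.4 kcal/mol for the ethyl member and 22.8 kcal/mol for the 2-furyl member: the two lie 1.6 kcal/mol apart, and the 2-furyl member has the lower barrier.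

The barriers move by -0.1 kcal/mol for the ethyl member and by -0.6 kcal/mol for the 2-furyl member between M06-2X/def2-TZVP and ωB97M-V/def2-TZVP; the 2-furyl member's barrier less the ethyl member's makes a gap of -1.1 kcal/mol before the change and of -1.6 kcal/mol after, a move of 0.5 kcal/mol.

With 495 pairs of 378 reactions of this class counted, the median size of a barrier's move is 0.3 kcal/mol, that of a gap's move 0.2 kcal/mol; 0.4 kcal/mol or less is the move of eight gaps in ten; taken over the 351 pairs whose gap is called at M06-2X/def2-TZVP: the same order at ωB97M-V/def2-TZVP in 333, the other order in none, too close to call in 18; this pair is one of those counted.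

Should a further pair of this class come up, the gap at ωB97M-V/def2-TZVP is usually found within 0.4 kcal/mol of the gap at M06-2X/def2-TZVP; a barrier by itself moves by 0.3 kcal/mol in the median, more than a gap (0.2 kcal/mol) but less than twice as far; how true either level is lies outside these numbers.

Worked on this pair: a move of 0.5 kcal/mol, beyond the allowance of 0.4 kcal/mol; the order of the two holds, with the 2-furyl member the lower at M06-2X/def2-TZVP as at ωB97M-V/def2-TZVP.

How often such an estimate holds was counted on some computed cases of the class; for further cases it may hold less often.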